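`C[Si](C)(C)O[C:1]1=[CH:8][CH:9]=[CH:2][C@@H:7]1[SiH3:4]`

How high is the climb when the silyl group moves from C7 to C1 on this ring, and how close did a forecast from the structures alone come?

Let us begin with what the forecaster could see, and what it could not. It had the structures, the list of bonds that change, the level and the medium. It had no number of the calculation, so every figure it named was a guess. Here is the step as drawn: `C[Si](C)(C)O[C:1]1=[CH:8][CH:9]=[CH:2][C@@H:7]1[SiH3:4]>>C[Si](C)(C)O[C@@:1]1([SiH3:4])[CH:8]=[CH:9][CH:2]=[CH:7]1`

Take a moment to read the labels. C7 is the only saturated ring carbon and carries the silyl group, with Si4 as its silicon. C1 is the ring neighbour of C7 and carries the trimethylsiloxy group. Si4-C7 breaks and Si4-C1 forms. C7-C2 and C8-C9 rise to double bonds, while C1-C8 and C9-C2 drop to single bonds.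

As drawn, from left to right, this step is a [1,5]-sigmatropic shift of a silyl group around a cyclopentadiene ring.

Now follow the forecast. The forecaster reasoned that a large, polarisable silicon could bridge two ring carbons with ease. It expected a barrier that stayed small for that reason. The forecaster argued that the oxygen on C1 would lose its conjugation with the diene on the way to the product. That loss should make the step somewhat endothermic, and it should raise the barrier a little. The transition state should then lie toward the product side. The forecaster pictured silicon bridging C1 and C7 with both bonds stretched and the forming bond a little shorter. It concluded with a figure for the barrier and one for each of the two bonds, and it judged the transition state to be late.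

Now we can turn to the calculation, taking the energies first.

The level is ωB97M-V/def2-TZVP//B3LYP-D3(BJ)/def2-SVP in the gas phase and the energies are given in electronic energy, unless something else is named; a barrier is counted from the minimum at the reactant end of the path.

Comparing the two ends of the path, the calculation has a reaction energy in electronic energy between the minima at the two ends of the path at ωB97M-V/def2-TZVP//B3LYP-D3(BJ)/def2-SVP in the gas phase that comes to 9.8 kcal/mol. The transition state between them has a single imaginary frequency of 349i cm-1, and the path runs in one stage. For the climb itself, the calculation gives a barrier of 18.3 kcal/mol in electronic energy above the minimum at the reactant end of the path at ωB97M-V/def2-TZVP//B3LYP-D3(BJ)/def2-SVP in the gas phase. The blind forecast of 16.0 kcal/mol for the barrier in electronic energy above the minimum at the reactant end of the path at ωB97M-V/def2-TZVP//B3LYP-D3(BJ)/def2-SVP in the gas phase lies 2.3 kcal/mol under the calculated value.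

Next come the two bonds to silicon, one at a time. For the forming bond, the end point is Si4-C1 at 1.95 Å at the product end of the path. The optimised transition state has Si4-C1 at 2.14 Å at the transition state. The forecast of 2.30 Å for Si4-C1 is 0.16 Å longer than the calculated value.

The breaking bond starts as Si4-C7 at 1.91 Å at the reactant end of the path. In the transition state we meet Si4-C7 at 2.23 Å at the transition state. The forecast of 2.42 Å for Si4-C7 is 0.19 Å longer than the calculated value.

Set next to each other, Si4-C7 at the transition state, 2.23 Å, is longer than Si4-C1, 2.14 Å. The motion at the saddle point tells us something as well: of the stretching of the two forming and breaking bonds in the imaginary mode, Si4-C7 makes up 60%.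

Lengths are one measure, and the electrons give us another. By bond order is meant the Wiberg bond order in the IAO basis, by charge the IAO charge, at B3LYP-D3(BJ)/def2-SVP. The four ring bonds on the list of changes come as two pairs. One pair is C7-C2 with a bond order of 1.37 at the transition state and C8-C9 with a bond order of 1.46. The other pair is C1-C8 with a bond order of 1.24 and C9-C2 with a bond order of 1.42.

The migrating atom is Si4 with a charge of 0.65 e at the reactant end of the path, set beside Si4 with a charge of 0.68 e at the transition state. Its old partner is C7 with a charge of -0.37 e at the reactant end of the path, set beside C7 with a charge of -0.24 e at the transition state. Its new partner is C1 with a charge of 0.21 e at the reactant end of the path, set beside C1 with a charge of 0.10 e at the transition state.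

That leaves your last question, which is where the transition state lies along the path. The two bonds to silicon are Si4-C1 with a bond order of 0.45 and Si4-C7 with a bond order of 0.37. Si4-C1 has made 58% of its change in bond order, and Si4-C7 has made 59% of its change in bond order. The two forming and breaking bonds have made 58% of their change in bond order on average. The blind forecast that the transition state would be late does not hold: the transition state is central.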